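`CC[C:8]#[N+:4][O-:3].FC(F)(F)[C:5]#[CH:9]>>CC[c:8]1[n:4][o:3][c:5](C(F)(F)F)[cH:9]1`

`CC[C:8]#[N+:4][O-:3].COC[C:5]#[CH:9]>>CC[c:8]1[n:4][o:3][c:5](COC)[cH:9]1`

The pair shown is made of two reactions of a single class: each time, from left to right as drawn, a 1,3-dipolar cycloaddition of a nitrile oxide to an alkyne.

A single group separates the two drawings: the trifluoromethyl member has a trifluoromethyl group on C5, and the methoxymethyl member has a methoxymethyl group there. On the left-hand side of each reaction stand two molecules. One is the same nitrile oxide in both, with an ethyl group on C8, a triple bond C8-N4, and O3 bonded to N4, where N4 has a positive and O3 a negative formal charge. The other is a terminal alkyne, with a triple bond C9-C5 and a hydrogen on C9. The right-hand side is one molecule, a five-membered ring of C8, N4, O3, C5 and C9. Two bonds are new in it, C8-C9 and O3-C5, and they close the ring. The triple bonds C8-N4 and C9-C5 are gone, as are the formal charges on N4 and O3. The changed group is bonded directly to C5, an atom whose bonds change: on the left C5 is the alkyne carbon triple-bonded to C9, on the right the ring carbon bonded to O3. In the methoxymethyl member the atom on C5 is a methylene carbon, with the ether oxygen one bond beyond it; in the trifluoromethyl member it is the carbon with the three fluorines.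

Lower means more negative or less positive, and a lower member is named only where the two differ by more than 1.0 kcal/mol; neither the level nor the medium changes: each number is a reaction energy at B3LYP-D3(BJ)/def2-SVP in the gas phase; both reaction energies are defined alike: the difference between the separate, relaxed molecules of the two sides, with the left-hand side subtracted; the same structures, optimised at B3LYP-D3(BJ)/def2-SVP, are used for both kinds of energy, and the harmonic frequencies come from that level; a molecule's zero-point-corrected energy takes in, beside the electronic energy, the energy that its harmonic vibrations keep at absolute zero.

The trifluoromethyl member has a reaction energy of -83.6 kcal/mol in electronic energy, the methoxymethyl member one of -82.8 kcal/mol; neither is named as the lower, since 0.8 kcal/mol is too close to call.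

In the zero-point-corrected energy the trifluoromethyl member shows a reaction energy of -79.1 kcal/mol, the methoxymethyl member one of -78.0 kcal/mol; the two differ by 1.1 kcal/mol, with the trifluoromethyl member the lower.

On paper, the methoxymethyl member's reaction forwards and the trifluoromethyl member's backwards add up to an exchange, whose energy is the methoxymethyl member's reaction energy less the trifluoromethyl member's.

The step from electronic energy to the zero-point-corrected energy changes the reaction energy of the trifluoromethyl member by +4.5 kcal/mol and that of the methoxymethyl member by +4.8 kcal/mol: the difference goes from +0.8 kcal/mol to +1.1 kcal/mol, a change of 0.3 kcal/mol.

For 245 counted pairs from 172 reactions of the class, the median sizes are 4.8 kcal/mol for the shift of a reaction energy and 0.2 kcal/mol for the change of a difference; in eight pairs out of ten the change stays at 0.4 kcal/mol or less; for the 156 pairs that can be ranked in electronic energy, the ranking in the zero-point-corrected energy is the same in 152, reversed in none and too close to call in 4; this pair is one of the pairs counted for the class.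

On a further pair from this class, the difference in electronic energy serves as the estimate in the zero-point-corrected energy, to within 0.4 kcal/mol eight times out of ten; the ranking is kept in 152 of 156 ranked pairs; for a single reaction energy the median shift is 4.8 kcal/mol: at least twice a difference's 0.2 kcal/mol; the counts compare one setting with the other and give no verdict on the harmonic treatment.

In this pair the difference changes by 0.3 kcal/mol, within the rule's 0.4 kcal/mol; in electronic energy no lower member can be named, while in the zero-point-corrected energy the trifluoromethyl member lies lower.

How often such an estimate holds was counted on some computed cases of the class; for further cases it may hold less often.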